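We begin at the reactant end of the path, where you have two separate molecules and every bond is as drawn: `C/[N+:7]([CH2-:1])=[CH:9]/C.c1cc(C[C:4]#[CH:5])co1>>C[N:7]1[CH2:1][CH:5]=[C:4](Cc2ccoc2)[C@@H:9]1C`. Read the left side atom by atom. N7 carries a formal plus charge, a methyl group, a single bond to C1 and a double bond to C9. C1 is a methylene end with a formal minus charge, and C9 carries a methyl group and one hydrogen. In the other molecule, C4 and C5 are joined by a triple bond. C5 is the terminal carbon with its hydrogen, and C4 carries a methylene group that leads to a furan ring.

Now compare the right side. C9 is bonded to C4, and C1 is bonded to C5: two new bonds form, C9-C4 and C1-C5. Count the ring that closes and you get N7, C1, C5, C4 and C9, five atoms. C9-N7 drops to a single bond, and C4-C5, drawn triple on the left, is drawn double on the right. N7 keeps its methyl group, C9 keeps its methyl group, and the methylene group and furan ring on C4 are drawn alike on both sides. The formal charges of the left side are gone on the right. The step drawn here, read from left to right, is a 1,3-dipolar cycloaddition of an azomethine ylide to an alkyne. The path runs in one stage.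

You need two conventions for all that comes now. Unless something else is named, barriers are counted from the complex of the two partners and given in electronic energy, in the gas phase, at B3LYP-D3(BJ)/def2-SVP. By bond order is meant the Wiberg bond order in the IAO basis.

Take C9-C4 and C1-C5 in the computed path: 1% into the stretch of the path in which the bonds change, the electronic energy at B3LYP-D3(BJ)/def2-SVP in the gas phase stands at 2.8 kcal/mol above the complex of the two partners; C9-C4 is 2.78 Å long (bond order 0.06), C1-C5 is 2.80 Å long (0.07).

Where does the transition state lie? The transition state is reached at 27% of the stretch of the path in which the bonds change. How high does the path climb? The calculation gives a 5.7 kcal/mol barrier at B3LYP-D3(BJ)/def2-SVP in the gas phase, in electronic energy, above the complex of the two partners, set beside a 7.1 kcal/mol barrier at ωB97M-V/def2-TZVP//B3LYP-D3(BJ)/def2-SVP in the gas phase, in electronic energy, above the complex of the two partners. And how far have the two forming bonds come there? At the transition state the two forming bonds stand, on average, at 21% of their change in bond order; under 40% counts as early and over 60% as late, so it is early; the per cent of the stretch measures something else, the place on the way.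

Now return to C9-C4 and C1-C5: 50% into the stretch of the path in which the bonds change, the electronic energy at B3LYP-D3(BJ)/def2-SVP in the gas phase stands at 2.4 kcal/mol below the complex of the two partners; C9-C4 is 2.17 Å long (bond order 0.51), C1-C5 is 2.21 Å long (0.54). At 50% of that stretch the path is not yet at its end: the energy there lies 75.4 kcal/mol above the minimum at the product end of the path. The calculation assigns the step a -77.8 kcal/mol reaction energy at B3LYP-D3(BJ)/def2-SVP in the gas phase, in electronic energy, between the minima at the two ends of the path.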